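We put the reaction on the board as drawn: `c1c([c:6]cc(N2C(=O)c3c(cccc3F)C2=O)n1)N(C[CH:2]=[CH2:1])C(=O)c1c(cco1)C>>N1(C(c2c(C)cco2)=O)C[C@@H:2]([c:6]2c1cnc(c2)N1C(=O)c2cccc(c2C1=O)F)[CH2:1]`. Let us read the left side slowly. C6 is the pyridine ring carbon with the unpaired electron, and it stands right next to the ring carbon that bears the amide nitrogen. That nitrogen carries two further groups: the carbonyl of the methylfuran and the allyl group. In the allyl group, a methylene links the nitrogen to C2, and C2 is double-bonded to the terminal carbon C1. The other ring neighbour of C6 bears a hydrogen, and next to that carbon comes the carbon with the fluorinated imide. On the right side, C6 is bonded to C2, and C1 is a methylene radical carbon attached to C2.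

The reaction is a five-membered ring closure by an aryl radical on an allyl group. So C2-C6 forms and C1-C2 becomes a single bond; no bond is drawn as breaking.

How close are C2 and C6 at the saddle point? And how long is C1-C2 there? C1-C2 is a double bond as drawn, and the optimised structure shows C1-C2 of length 1.33 Å at the path's start. For our two questions we get a C2-C6 distance of 2.29 Å at the saddle and a C1-C2 distance of 1.35 Å in the transition state. Next to these we set a C2-C6 distance of 1.51 Å in the path's last minimum and a C1-C2 distance of 1.48 Å at the end of the path.

One convention before we turn to the height of the climb: barriers count from the reactant-side minimum, as gas-phase free energy (low modes after Grimme, 1 atm and 298 K). The source of energies and structures is OrbMol v2 (a neural network potential). How high is the climb for this carbon-carbon closure? We arrive at a barrier of 2.5 kcal/mol. And where does the step come out? For the whole step we have a reaction energy that comes to -33.5 kcal/mol from one end of the path to the other. The path began from one starting conformer. The potential was trained to match ωB97M-V with def2-TZVPD.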